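`N(=C(/C(=O)N[C@H]1[C@H](N(S(=O)(=O)O)C1=O)C#C)c1csc(n1)N)/O[C@@H](C(C)C)c1cc(c([c:1]n1O)OC[CH:8]=[CH2:3])=O`

The bonds at stake in this step are C8-C1 and C8-C3, in the reaction drawn as `N(=C(/C(=O)N[C@H]1[C@H](N(S(=O)(=O)O)C1=O)C#C)c1csc(n1)N)/O[C@@H](C(C)C)c1cc(c([c:1]n1O)OC[CH:8]=[CH2:3])=O>>O(/N=C(/c1nc(N)sc1)C(N[C@@H]1C(N(S(=O)(O)=O)[C@@H]1C#C)=O)=O)[C@@H](C(C)C)c1n(O)[c:1]2c(OC[C@@H:8]2[CH2:3])c(c1)=O`. C8-C1 forms. C8-C3 falls to a single bond. No bond is drawn as breaking. As drawn, the step is a five-membered ring closure by an aryl radical onto an allyl group.

The surroundings of the reacting atoms can be read off the drawing. C1 is the ring carbon that bears the radical center. Its ring neighbours are the nitrogen carrying the hydroxy group and the carbon carrying the allyloxy oxygen. That oxygen is joined to a methylene group, and this methylene group is joined to C8, the inner alkene carbon. C3 is the terminal methylene carbon of the alkene. In the product, C8 is bonded to C1, to the methylene group and to C3, and the radical center sits on C3, outside the new ring.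

How far apart are C8 and C1 at the saddle, and how much has the alkene bond changed there? The saddle point has C8-C1 at 2.40 Å in the transition state and C8-C3 at 1.34 Å at the transition state. The comparison for the alkene bond is C8-C3 at 1.32 Å in the path's first minimum. The product has C8-C1 at 1.51 Å in the path's last minimum and C8-C3 at 1.49 Å at the end of the path.

How high does the barrier lie, and where does the step end? Energies and structures were taken from OrbMol v2, which is a neural network potential. For the energies, barriers count from the reactant-side minimum, as gas-phase free energy (low modes treated after Grimme, 298 K, 1 atm). This step has a barrier that comes to 1.4 kcal/mol. The calculation assigns it a -34.1 kcal/mol reaction energy between the path's two minima. A single initial conformer lies behind the barrier. The potential approximates ωB97M-V with def2-TZVPD.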